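Look at what is drawn. The azide `CS(=O)(=O)[N:2]=[N+:9]=[N-:8]` carries a methanesulfonyl group on N2, the nitrogen at one end of its chain of three; N9 stands in the middle and N8 at the other end with nothing on it. The alkene `[CH2:6]=[C:3](COC)C(=O)OC` also has two unlike ends. C6 is a bare methylene end with two hydrogens. C3 carries a methyl ester group and a methoxymethyl group, so it has no hydrogen at all and comes out of the reaction with four non-hydrogen neighbours.

Either end of the azide can meet either end of the alkene, so two different rings can close. On the substituted carbon at substituted nitrogen path, N2-C3 forms and N8-C6 forms, which gives `COC[C@@:3]1(C(=O)OC)[CH2:6][N:8]=[N:9][N:2]1S(C)(=O)=O`: the nitrogen with the sulfonyl group sits directly on the ring carbon that holds the ester group and the methoxymethyl group. On the substituted carbon at terminal nitrogen path, N2-C6 forms and N8-C3 forms, which gives `COC[C@@:3]1(C(=O)OC)[CH2:6][N:2](S(C)(=O)=O)[N:9]=[N:8]1`: here the nitrogen with the sulfonyl group sits on the ring methylene, and the bare N8 sits on C3. Both products are five-membered rings of three nitrogens and two carbons. On both paths N2-N9 drops to a single bond, and the alkene bond C3-C6 drops to a single bond as well. Only the pairing of the ends differs. In both transition states the reacting atoms form a ring of five atoms, and in both the ester carbonyl group is s-cis to the reacting C3-C6 double bond.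

Working from these structures alone, the forecaster reasoned that the alkene would react through its empty orbital, concentrated on C6. The forecaster thought that N2 would be the more nucleophilic end of the azide. That pairing should put N2 on C6 and should leave C3 for N8. The forecaster argued that C3 would be a poor partner for N2, with the ester group and the methoxymethyl group meeting the sulfonyl group. It reasoned that the bare N8 would spare C3 that contact. The forecaster expected that the substituted carbon at terminal nitrogen path would have the lower barrier.

Energies are given in electronic energy at ωB97M-V/def2-TZVP//B3LYP-D3(BJ)/def2-SVP in the gas phase, unless something else is named, and a barrier is counted from the separated molecules. The blind forecast that the substituted carbon at terminal nitrogen path would have the lower barrier does not hold: the barrier in electronic energy above the separated molecules at ωB97M-V/def2-TZVP//B3LYP-D3(BJ)/def2-SVP in the gas phase on the substituted carbon at substituted nitrogen path, 16.7 kcal/mol, and that on the substituted carbon at terminal nitrogen path, 17.1 kcal/mol, are about the same.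

For the gap itself, the barrier in electronic energy above the separated molecules at ωB97M-V/def2-TZVP//B3LYP-D3(BJ)/def2-SVP in the gas phase of the substituted carbon at terminal nitrogen path and that of the substituted carbon at substituted nitrogen path lie 0.4 kcal/mol apart, which counts as about the same. The substituted carbon at substituted nitrogen path and the substituted carbon at terminal nitrogen path lie too close to name a winner.

At the product end of the two paths, the reaction energy in electronic energy between the separate, relaxed molecules of the two sides at ωB97M-V/def2-TZVP//B3LYP-D3(BJ)/def2-SVP in the gas phase on the substituted carbon at substituted nitrogen path, -30.1 kcal/mol, is lower than that on the substituted carbon at terminal nitrogen path, -28.4 kcal/mol.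

Now to the two transition states themselves. By bond order is meant the Wiberg bond order in the IAO basis, by charge the IAO charge, at B3LYP-D3(BJ)/def2-SVP. The transition state is early in both paths. The two paths are about the same in the mean share of their change in bond order that the two forming bonds have made and the charge on N8, all at the transition state.

What differs starts at N2, the nitrogen with the sulfonyl group: the charge on N2 at the transition state of the substituted carbon at substituted nitrogen path, -0.47 e, is more negative than that at the transition state of the substituted carbon at terminal nitrogen path, -0.41 e. On the alkene carbons, the substituted carbon at substituted nitrogen path has 0.00 e on C3 at the transition state of the substituted carbon at substituted nitrogen path and -0.26 e on C6. The substituted carbon at terminal nitrogen path has -0.09 e on C3 at the transition state of the substituted carbon at terminal nitrogen path and -0.19 e on C6.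

The balance between the two new bonds comes next: the synchronicity at the transition state of the substituted carbon at substituted nitrogen path, 0.79, is smaller than that at the transition state of the substituted carbon at terminal nitrogen path, 0.86.

One further pair of barriers comes from the method used for the structures themselves: the barrier in electronic energy above the separated molecules at B3LYP-D3(BJ)/def2-SVP in the gas phase on the substituted carbon at terminal nitrogen path, 9.6 kcal/mol, is higher than that on the substituted carbon at substituted nitrogen path, 7.1 kcal/mol.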